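Two structures open this case, the nitrile ylide `[CH2-:4][N+:5]#[C:7]c1ccc(F)cc1` and the alkyne `[CH:9]#[C:8]c1ccc(F)cc1`. In the ylide, the methylene end C4 stands on the nitrogen N5, with a formal negative charge on C4 and a formal positive charge on N5. N5 is triply bonded to C7, and C7 carries a phenyl ring with a fluorine opposite the point of attachment. In the alkyne, C8 and C9 share the triple bond; C8 carries the same kind of ring, and C9 carries a hydrogen. Each molecule thus brings to the reaction one carbon with a ring on it and one carbon with hydrogen alone.

Two new carbon-carbon bonds must join the ends of the ylide to the alkyne, and there are two ways to pair those ends. On the substituted carbon at substituted carbon path, C7-C8 and C4-C9 form, as drawn in `Fc1ccc([C:7]#[N+:5][CH2-:4])cc1.Fc1ccc([C:8]#[CH:9])cc1>>Fc1ccc([C:7]2=[N:5][CH2:4][CH:9]=[C:8]2c2ccc(F)cc2)cc1`. The two ring-bearing carbons end up bonded to each other in the product `Fc1ccc([C:8]2=[CH:9][CH2:4][N:5]=[C:7]2c2ccc(F)cc2)cc1`. On the substituted carbon at unsubstituted carbon path, C7-C9 and C4-C8 form, as drawn in `Fc1ccc([C:7]#[N+:5][CH2-:4])cc1.Fc1ccc([C:8]#[CH:9])cc1>>Fc1ccc([C:7]2=[N:5][CH2:4][C:8](c3ccc(F)cc3)=[CH:9]2)cc1`. In its product, `Fc1ccc([C:8]2=[CH:9][C:7](c3ccc(F)cc3)=[N:5][CH2:4]2)cc1`, C9 stands between the two ring-bearing carbons. Both products are five-membered rings holding one nitrogen, and in both the triple bond of each starting molecule remains as a double bond.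

The forecaster reasoned, probably mistakenly, that C4 would be the nucleophilic end of the ylide and that C7 would be its electrophilic end; in such a nitrile ylide the nucleophilic end is usually the nitrile carbon, here C7. It reasoned, mistakenly, that the aryl group would leave the terminal C9 as the more positive alkyne carbon; the terminal carbon of such an alkyne is normally the more negative one. The forecaster expected that matching these ends would pair C4 with C9 and C7 with C8. The rival pairing would set the methylene end on C8 and C7 on C9, and the forecaster judged that both ends would then be mismatched. The forecaster expected that the substituted carbon at substituted carbon path would have the lower barrier. It expected a gap of definite size, and it reasoned that the alkyne's moderate polarization and the meeting of the two rings would limit that gap.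

The level here is ωB97M-V/def2-TZVP//B3LYP-D3(BJ)/def2-SVP in the gas phase and the kind of energy electronic energy, save where another is named; a barrier is measured from the separated molecules. The blind forecast that the substituted carbon at substituted carbon path would have the lower barrier holds: the barrier in electronic energy above the separated molecules at ωB97M-V/def2-TZVP//B3LYP-D3(BJ)/def2-SVP in the gas phase on the substituted carbon at substituted carbon path, 6.6 kcal/mol, is lower than that on the substituted carbon at unsubstituted carbon path, 8.7 kcal/mol. On the size of the gap, the blind forecast of 2.0 kcal/mol for the gap by which the substituted carbon at substituted carbon path would lie below the other, both barriers taken in electronic energy above the separated molecules at ωB97M-V/def2-TZVP//B3LYP-D3(BJ)/def2-SVP in the gas phase, came out 0.1 kcal/mol too small, which counts as a hit.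

In the calculation, the barrier in electronic energy above the separated molecules at ωB97M-V/def2-TZVP//B3LYP-D3(BJ)/def2-SVP in the gas phase of the substituted carbon at substituted carbon path lies 2.1 kcal/mol below that of the substituted carbon at unsubstituted carbon path. The substituted carbon at substituted carbon path is favoured over the substituted carbon at unsubstituted carbon path, of the paths computed.

What, then, can be read from the two saddle points themselves? For the quantities that describe them, the charges are IAO charges and the bond orders are of Wiberg's kind, in the IAO basis, at B3LYP-D3(BJ)/def2-SVP. The transition state is early in both paths. The two paths are about the same in the mean share of their change in bond order that the two forming bonds have made, the charge on C7 and the charge on C4, all at the transition state.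

Three further quantities remain to be read, and synchronicity is the one to take up here: the calculation has a synchronicity of 0.82 at the transition state of the substituted carbon at substituted carbon path beside a synchronicity of 0.87 at the transition state of the substituted carbon at unsubstituted carbon path. The alkyne carbons come next, with C8 with a charge of -0.05 e at the transition state of the substituted carbon at substituted carbon path and C9 with a charge of -0.24 e. The rival saddle point has C8 with a charge of -0.07 e at the transition state of the substituted carbon at unsubstituted carbon path and C9 with a charge of -0.22 e.

The view now passes from the saddle points to the two products. Here, the reaction energy in electronic energy between the separate, relaxed molecules of the two sides at ωB97M-V/def2-TZVP//B3LYP-D3(BJ)/def2-SVP in the gas phase on the substituted carbon at unsubstituted carbon path, -96.7 kcal/mol, is lower than that on the substituted carbon at substituted carbon path, -94.8 kcal/mol. The last question is how the two barriers read at the level used for the geometries. There, the barrier in electronic energy above the separated molecules at B3LYP-D3(BJ)/def2-SVP in the gas phase on the substituted carbon at substituted carbon path, 3.3 kcal/mol, is lower than that on the substituted carbon at unsubstituted carbon path, 5.2 kcal/mol.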